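`c1cncc([C:2]2=[CH:3][C@H:8]3O[C@@H:4]2[CH:7]=[CH:1]3)c1`

Across six bicyclic ethers that differ only in the group on C2, which quantity, if any, moves along with the barrier for losing ethyne?

Write the shared step down once, with the 3-pyridyl member as the model: `c1cncc([C:2]2=[CH:3][C@H:8]3O[C@@H:4]2[CH:7]=[CH:1]3)c1>>[CH:1]#[CH:7].c1cncc(-[c:2]2[cH:4]o[cH:8][cH:3]2)c1`. The skeleton is a six-membered carbon ring, C2, C3, C8, C1, C7, C4, with an oxygen bridging C4 and C8. That oxygen closes two five-membered rings, one through C2 and C3, the other through C7 and C1. The drawn double bonds are C2-C3 and C1-C7. Two bonds break, C4-C7 and C8-C1, and C7 and C1 leave as ethyne, where C1-C7 ends as a triple bond. The oxygen stays, now in a furan ring made of C4, C2, C3 and C8. As that furan is drawn, C4-C2 and C3-C8 gain double-bond character and C2-C3 drops to a single bond. The group stays on C2 throughout, and the product here is `c1cncc(-c2ccoc2)c1`, with one ring atom between the group's carbon and the oxygen. All six members run these same bond changes under the same labels.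

What differs is the group, and its place matters for reading the numbers. C2 is bonded directly to C4, one end of the breaking bond C4-C7; it reaches C8, one end of C8-C1, through C3. Sort the six by the carbon that joins the group to C2, call it the attachment carbon. In the first group that carbon has only carbon neighbours in its ring: `C1=C[C@H]2O[C@@H]1C=C2c1cccnc1` carries the 3-pyridyl ring and `C1=C[C@@H]2O[C@H]1C=C2c1ccoc1` the 3-furyl ring, each with its heteroatom one atom away. In the second group the attachment carbon sits between two heteroatoms: `C1=C[C@H]2O[C@@H]1C=C2c1ncco1` has the oxazol-2-yl ring, with nitrogen and oxygen on that carbon, and `C1=C[C@H]2O[C@@H]1C=C2C1OCCO1` has a saturated five-membered ring, with two oxygens on that carbon. In the third group one heteroatom stands next to it: nitrogen in `C1=C[C@@H]2O[C@H]1C=C2c1ccccn1`, the 2-pyridyl member, and oxygen in `C1=C[C@H]2O[C@@H]1C=C2c1ccco1`, the 2-furyl member. A second sorting cuts across this one: the two pyridyl rings have six ring atoms, the other four groups have five.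

Open questions, then. How high is the barrier in each group? Do the two members of a group sit together, or does a group split? And what else changes from member to member?

Convention for everything below: barriers are counted from the reactant at its lowest located minimum; unless something else is named they are given in electronic energy, in the gas phase, at ωB97M-V/def2-TZVP//B3LYP-D3(BJ)/def2-SVP.

Inside the first group, the barrier in electronic energy above the reactant at its lowest located minimum at ωB97M-V/def2-TZVP//B3LYP-D3(BJ)/def2-SVP in the gas phase for the 3-furyl member, 42.9 kcal/mol, is higher than that for the 3-pyridyl member, 41.8 kcal/mol. Moving to the second group, the barrier in electronic energy above the reactant at its lowest located minimum at ωB97M-V/def2-TZVP//B3LYP-D3(BJ)/def2-SVP in the gas phase for the oxazol-2-yl member, 41.9 kcal/mol, and that for the 1,3-dioxolan-2-yl member, 41.9 kcal/mol, are about the same. And in the third group, the barrier in electronic energy above the reactant at its lowest located minimum at ωB97M-V/def2-TZVP//B3LYP-D3(BJ)/def2-SVP in the gas phase for the 2-pyridyl member, 41.5 kcal/mol, is lower than that for the 2-furyl member, 42.7 kcal/mol. The whole set spans a range of 1.4 kcal/mol between the lowest and the highest value of the barrier in electronic energy above the reactant at its lowest located minimum at ωB97M-V/def2-TZVP//B3LYP-D3(BJ)/def2-SVP in the gas phase in the series.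

Every member breaks the same two bonds and hands back a furan ring plus ethyne. Does the energy of that whole change differ from group to group? The first group comes out with a reaction energy for the 3-pyridyl member of 16.3 kcal/mol in electronic energy between the separate, relaxed molecules of the two sides at ωB97M-V/def2-TZVP//B3LYP-D3(BJ)/def2-SVP in the gas phase, and also a reaction energy for the 3-furyl member of 17.1 kcal/mol in electronic energy between the separate, relaxed molecules of the two sides at ωB97M-V/def2-TZVP//B3LYP-D3(BJ)/def2-SVP in the gas phase. For the second group the calculation has a reaction energy for the oxazol-2-yl member of 16.5 kcal/mol in electronic energy between the separate, relaxed molecules of the two sides at ωB97M-V/def2-TZVP//B3LYP-D3(BJ)/def2-SVP in the gas phase, beside a reaction energy for the 1,3-dioxolan-2-yl member of 16.0 kcal/mol in electronic energy between the separate, relaxed molecules of the two sides at ωB97M-V/def2-TZVP//B3LYP-D3(BJ)/def2-SVP in the gas phase. The third group has a reaction energy for the 2-pyridyl member of 16.4 kcal/mol in electronic energy between the separate, relaxed molecules of the two sides at ωB97M-V/def2-TZVP//B3LYP-D3(BJ)/def2-SVP in the gas phase, and then a reaction energy for the 2-furyl member of 17.0 kcal/mol in electronic energy between the separate, relaxed molecules of the two sides at ωB97M-V/def2-TZVP//B3LYP-D3(BJ)/def2-SVP in the gas phase.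

Now the saddle point itself, and a note on definitions for the rest of these notes: the charges are IAO charges and the bond orders are of Wiberg's kind, in the IAO basis, at B3LYP-D3(BJ)/def2-SVP. Where on the path does it stand? Here the transition state is central in all six members. How long are the two breaking bonds there, and do the three groups look different? Where the attachment carbon has only carbon neighbours, the optimised structures have lengths of 2.10 Å for C4-C7 and 2.23 Å for C8-C1 at the transition state of the 3-pyridyl member and lengths of 2.10 Å for C4-C7 and 2.22 Å for C8-C1 at the transition state of the 3-furyl member. With two heteroatoms on that carbon, the calculation has lengths of 2.06 Å for C4-C7 and 2.26 Å for C8-C1 at the transition state of the oxazol-2-yl member and lengths of 2.11 Å for C4-C7 and 2.20 Å for C8-C1 at the transition state of the 1,3-dioxolan-2-yl member. With one heteroatom on it, the structures come out with lengths of 2.05 Å for C4-C7 and 2.27 Å for C8-C1 at the transition state of the 2-pyridyl member and lengths of 2.08 Å for C4-C7 and 2.24 Å for C8-C1 at the transition state of the 2-furyl member.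

One more quantity to check is the charge on the atom that carries the group, taken in the reactant, where the group has had its whole say on the ring. Members with only carbon neighbours on the attachment carbon carry -0.01 e on C2 at the reactant end of the path for the 3-pyridyl member and 0.00 e on C2 at the reactant end of the path for the 3-furyl member. Two heteroatoms on that carbon go with -0.03 e on C2 at the reactant end of the path for the oxazol-2-yl member and -0.04 e on C2 at the reactant end of the path for the 1,3-dioxolan-2-yl member. One heteroatom there goes with -0.01 e on C2 at the reactant end of the path for the 2-pyridyl member and -0.02 e on C2 at the reactant end of the path for the 2-furyl member.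

Does a line through charge and barrier carry anything? Across the series the barrier in electronic energy above the reactant at its lowest located minimum at ωB97M-V/def2-TZVP//B3LYP-D3(BJ)/def2-SVP in the gas phase shows no usable straight-line relation with the charge on C2 at the reactant end of the path.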